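`[H]/N=[C:6](/C)[NH:9][C:2](C)=[CH2:1].[H][H]`

Student: How high is the barrier when hydrogen splits this amidine, and how does the number depend on the level at which it is evaluated?

Tutor: Begin with the bonds. C6-Ha forms and C1-Hb forms, while Hb-Ha breaks and N9-C6 breaks. The reactants are `[H]/N=[C:6](/C)[NH:9][C:2](C)=[CH2:1]` and `[H][H]`. In the nitrogen-bearing reactant N9 links the imine carbon C6 to C2, and C2 carries the terminal methylene C1. One hydrogen atom, Ha, ends up on C6, and this gives `[H]/N=[CH:6]/C`. The other, Hb, ends up on C1, which turns the methylene end into a methyl group. Along with that, C1-C2 drops to a single bond and C2-N9 rises to a double bond, so the second product is `C[C:2]([CH3:1])=[NH:9]`. Follow the atoms round: C1, C2, N9, C6, Ha, Hb and back to C1. At the saddle point these reacting atoms form a ring of six.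

The structures tell us this and stop there. What does the passage through that ring cost, and how is the balance between the two sides? For that we need energies and a convention for them: what follows is electronic energy at B3LYP-D3(BJ)/def2-SVP in the gas phase wherever nothing else is named, with each barrier counted from the separated molecules. All structures, the saddle point and the minima on both sides, were optimised there, and every other level is a single point on those structures.

For the geometry's own level the calculation finds a barrier in electronic energy above the separated molecules at B3LYP-D3(BJ)/def2-SVP in the gas phase that comes to 54.9 kcal/mol. The balance of the step is a -6.1 kcal/mol reaction energy in electronic energy between the separate, relaxed molecules of the two sides at B3LYP-D3(BJ)/def2-SVP in the gas phase.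

What is the part of the dispersion term? With the term left out, the result is a barrier in electronic energy above the separated molecules at B3LYP/def2-SVP//B3LYP-D3(BJ)/def2-SVP in the gas phase that comes to 57.9 kcal/mol. Stated as a difference, at B3LYP-D3(BJ)/def2-SVP, in electronic energy, the D3(BJ) dispersion term lowers the barrier, counted from the separated molecules, by 2.9 kcal/mol.

Now the two remaining levels. One of them yields a barrier in electronic energy above the separated molecules at M06-2X/def2-TZVP//B3LYP-D3(BJ)/def2-SVP in the gas phase that comes to 61.2 kcal/mol, beside a -7.9 kcal/mol reaction energy in electronic energy between the separate, relaxed molecules of the two sides at M06-2X/def2-TZVP//B3LYP-D3(BJ)/def2-SVP in the gas phase. Against the geometry's own level, in electronic energy in the gas phase, the change from B3LYP-D3(BJ)/def2-SVP to M06-2X/def2-TZVP//B3LYP-D3(BJ)/def2-SVP raises the barrier, counted from the separated molecules, by 6.3 kcal/mol.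

The other one has a barrier in electronic energy above the separated molecules at ωB97M-V/def2-TZVP//B3LYP-D3(BJ)/def2-SVP in the gas phase that comes to 59.8 kcal/mol, with a -10.2 kcal/mol reaction energy in electronic energy between the separate, relaxed molecules of the two sides at ωB97M-V/def2-TZVP//B3LYP-D3(BJ)/def2-SVP in the gas phase. Set against our starting number, in electronic energy in the gas phase, the change from B3LYP-D3(BJ)/def2-SVP to ωB97M-V/def2-TZVP//B3LYP-D3(BJ)/def2-SVP raises the barrier, counted from the separated molecules, by 4.9 kcal/mol.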